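Which groups sit on the reacting atoms, or next to them? The reaction as drawn is `[CH:2]#[N+:4][O-:3].COC(=O)[C:9]#[C:1]C(F)(F)F>>COC(=O)[c:9]1[o:3][n:4][cH:2][c:1]1C(F)(F)F`.

The step drawn here, read from left to right, is a 1,3-dipolar cycloaddition of a nitrile oxide to an alkyne.

What does the nitrile oxide bring? The molecule `[CH:2]#[N+:4][O-:3]` is a chain of three heavy atoms: C2, N4 and O3. C2 carries one hydrogen and no other substituent, and a triple bond joins it to N4. N4 bears the formal positive charge, and O3, at the other end of the chain, bears the formal negative charge.

What does the alkyne bring? In `COC(=O)[C:9]#[C:1]C(F)(F)F` a triple bond joins C9 and C1. C9 bears a methyl ester group, attached through its carbonyl carbon. C1 bears a trifluoromethyl group. Neither alkyne carbon carries a hydrogen, and the two substituents differ, so the two ends of the alkyne can be told apart.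

Which end meets which? The labels pair C2 with C1 and O3 with C9. The carbon of the nitrile oxide binds the alkyne carbon that bears the trifluoromethyl group, and the oxygen binds the alkyne carbon that bears the ester group. Two bonds form: C2-C1 and O3-C9.

What happens to the bonds already present? On the left of the arrow C1-C9 and C2-N4 are drawn as triple bonds. On the right both atom pairs are joined by bonds of the new ring. N4-O3 is present on both sides of the arrow.

What stands on the right of the arrow? The product `COC(=O)[c:9]1[o:3][n:4][cH:2][c:1]1C(F)(F)F` has a five-membered ring of O3, N4, C2, C1 and C9, with no formal charge on N4 or O3. C2 keeps its hydrogen, C1 its trifluoromethyl group and C9 its methyl ester group.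

Counted from the separated molecules; in this class two molecules meet at the saddle point; all at B3LYP-D3(BJ)/def2-SVP in the gas phase, the geometries and harmonic frequencies too. Vibrations keep half a quantum each even at absolute zero: the zero-point energy; its change on the way to the saddle point goes into the barrier. In electronic energy 6.4 kcal/mol, with zero-point energy 7.5 kcal/mol: this reaction's correction comes to +1.1 kcal/mol. In the 118 reactions counted for this class the median correction is +0.6 kcal/mol, four in five from +0.3 kcal/mol to +1.0 kcal/mol. For a further reaction of the class: its electronic barrier plus 0.6 kcal/mol, margin 0.4 kcal/mol: enough in at least four of five counted reactions. For this reaction the sum is 7.0 kcal/mol, the computed barrier 7.5 kcal/mol: a gap of 0.5 kcal/mol, outside the margin.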